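Look at `N/[C:9](O)=[CH:4]/[CH:2]=[O:8]` and read off what sits where. C9 carries an amino group and a hydroxyl group and is drawn with a double bond to C4. C4 bears one hydrogen and is joined to C2, and C2 is the carbon of an aldehyde whose oxygen is O8. You have a chain of four reacting atoms, O8, C2, C4 and C9, with two double bonds drawn at its ends.

What has to happen to reach `N[C@@:9]1(O)[O:8][CH:2]=[CH:4]1`? The new bond C9-O8 forms, so the chain closes on itself. C9-C4 drops to a single bond. C2-C4 rises to a double bond. C2-O8 drops to a single bond. The amino group and the hydroxyl group stay on C9 throughout, and C9 now holds four single bonds. The product as drawn contains one oxygen and three carbons in its cycle.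

And the saddle point? There the reacting atoms form a ring of four atoms.

Now you need an energy, and an energy always belongs to some level. Here is the convention for what comes next: the level is B3LYP-D3(BJ)/def2-SVP in the gas phase and the energies are given in electronic energy, unless something else is named; a barrier is counted from the minimum at the reactant end of the path. The saddle point and the minima on both sides were optimised at that level, and every other level is a single point on those structures.

How high is the climb from the open chain to the saddle point, and what does each level say? For this closure, on the geometries optimised at B3LYP-D3(BJ)/def2-SVP, the saddle point's and those of the minima on both sides, the barrier in electronic energy above the minimum at the reactant end of the path in the gas phase comes to 50.5 kcal/mol at B3LYP-D3(BJ)/def2-SVP, 50.3 kcal/mol at B3LYP/def2-SVP and 43.6 kcal/mol at ωB97M-V/def2-TZVP.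

Take the levels in the order of their names. What does the dispersion term do to this number? The answer is that at B3LYP-D3(BJ)/def2-SVP, in electronic energy, the D3(BJ) dispersion term moves the barrier, counted from the minimum at the reactant end of the path, by 0.2 kcal/mol, which counts as about the same. Where does the closed product lie at the geometry's own level? The path ends with a 50.1 kcal/mol reaction energy in electronic energy between the minima at the two ends of the path at B3LYP-D3(BJ)/def2-SVP in the gas phase. With the dispersion term left out, you get a 49.9 kcal/mol reaction energy in electronic energy between the minima at the two ends of the path at B3LYP/def2-SVP//B3LYP-D3(BJ)/def2-SVP in the gas phase.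

Then comes the third level. For the barrier, in electronic energy in the gas phase, the change from B3LYP-D3(BJ)/def2-SVP to ωB97M-V/def2-TZVP//B3LYP-D3(BJ)/def2-SVP lowers the barrier, counted from the minimum at the reactant end of the path, by 6.9 kcal/mol. And the reaction energy there? The single points yield a 41.7 kcal/mol reaction energy in electronic energy between the minima at the two ends of the path at ωB97M-V/def2-TZVP//B3LYP-D3(BJ)/def2-SVP in the gas phase.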